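How high is the barrier of this step, when one saddle point can carry several numbers?

Let us go slowly and begin with what is drawn. In `CO[c:7]1o[cH:5][cH:1][cH:4]1.c1coc([CH:6]=[O:8])n1>>CO[C@:7]12O[C@H:5]([CH:1]=[CH:4]1)[C@@H:6](c1ncco1)[O:8]2`, C7 carries the methoxy group and the ring oxygen, C5 lies on the other side of that oxygen and carries a hydrogen, and C6 is an aldehyde carbon double-bonded to O8 and bound to the oxazole ring. The new bonds are C5-C6 and C7-O8. C1-C4 rises to a double bond, while C5-C1, C4-C7 and C6-O8 each drop to a single bond.

As drawn, from left to right, this step is a hetero-Diels-Alder reaction of a diene with a heterodienophile.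

The forecaster reasoned that the methoxy group and the oxazole ring would pair the two molecules well, and it expected a barrier below that of an unactivated pair. It reasoned too that the ring would give up its stabilization and that a carbonyl would be a reluctant dienophile. Those costs should keep a real barrier in place. For the reaction energy, the forecaster thought that the lost ring stabilization would cost energy. It reasoned that three oxygens on C7 would pay some of this back, and it expected the step to release energy on balance.

The setting, unless another is named: electronic energy, ωB97M-V/def2-TZVP//B3LYP-D3(BJ)/def2-SVP, the gas phase, with a barrier measured from the separated molecules.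

The calculation finds a 12.2 kcal/mol barrier at ωB97M-V/def2-TZVP//B3LYP-D3(BJ)/def2-SVP in the gas phase, in electronic energy, above the separated molecules. The blind forecast of 24.0 kcal/mol for the barrier in electronic energy above the separated molecules at ωB97M-V/def2-TZVP//B3LYP-D3(BJ)/def2-SVP in the gas phase came out 11.8 kcal/mol too high.

Now we walk through the kinds of energy. Next in line comes a 13.6 kcal/mol barrier at ωB97M-V/def2-TZVP//B3LYP-D3(BJ)/def2-SVP in the gas phase, in electronic energy with zero-point energy, above the separated molecules. Enthalpy follows, with a 12.8 kcal/mol barrier at ωB97M-V/def2-TZVP//B3LYP-D3(BJ)/def2-SVP in the gas phase, in enthalpy, above the separated molecules. Free energy brings a 27.0 kcal/mol barrier at ωB97M-V/def2-TZVP//B3LYP-D3(BJ)/def2-SVP in the gas phase, in free energy (harmonic, 1 atm), above the separated molecules. Treating the low modes differently leads to a 27.6 kcal/mol barrier at ωB97M-V/def2-TZVP//B3LYP-D3(BJ)/def2-SVP in the gas phase, in free energy (low modes after Grimme, 1 atm), above the separated molecules.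

The standard state is the reference concentration or pressure to which a free energy refers, and for dissolved species that is a fixed molarity. On the molar scale we reach a 25.1 kcal/mol barrier at ωB97M-V/def2-TZVP//B3LYP-D3(BJ)/def2-SVP in the gas phase, in free energy (harmonic, 1 M), above the separated molecules. The low-mode treatment on that scale yields a 25.7 kcal/mol barrier at ωB97M-V/def2-TZVP//B3LYP-D3(BJ)/def2-SVP in the gas phase, in free energy (low modes after Grimme, 1 M), above the separated molecules.

Up to here every count started from the separated molecules. The other starting point is the complex, and there the calculation arrives at a 15.4 kcal/mol barrier at ωB97M-V/def2-TZVP//B3LYP-D3(BJ)/def2-SVP in the gas phase, in electronic energy, above the complex of the two partners. From that same complex, the low-mode treatment yields a 17.9 kcal/mol barrier at ωB97M-V/def2-TZVP//B3LYP-D3(BJ)/def2-SVP in the gas phase, in free energy (low modes after Grimme, 1 atm), above the complex of the two partners.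

Last, where does the step lead? The two separate sides show a reaction energy of -7.0 kcal/mol at ωB97M-V/def2-TZVP//B3LYP-D3(BJ)/def2-SVP in the gas phase, in electronic energy, between the separate, relaxed molecules of the two sides. The blind forecast of -9.0 kcal/mol for the reaction energy in electronic energy between the separate, relaxed molecules of the two sides at ωB97M-V/def2-TZVP//B3LYP-D3(BJ)/def2-SVP in the gas phase came out 2.0 kcal/mol too low, which counts as a hit. The path shows a reaction energy of -2.9 kcal/mol at ωB97M-V/def2-TZVP//B3LYP-D3(BJ)/def2-SVP in the gas phase, in electronic energy, between the minima at the two ends of the path. The geometry method shows a reaction energy of 6.5 kcal/mol at B3LYP-D3(BJ)/def2-SVP in the gas phase, in electronic energy, between the minima at the two ends of the path.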